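Which groups sit on or next to the reacting atoms of `COC(=O)C[C:3]#[N+:1][S-:9].C[CH:6]=[CH2:7]>>COC(=O)C[C:3]1=[N:1][S:9][C@H:6](C)[CH2:7]1`? On the left stand two molecules. In the nitrile sulfide `COC(=O)C[C:3]#[N+:1][S-:9]`, C3 carries a methylene group, and that methylene group carries a methyl ester. N1 has C3 and S9 as its only neighbours and bears the formal positive charge. S9 stands at the end of the chain, has no other substituent, and bears the formal negative charge. In propene `[CH2:7]=[CH:6]C`, C6 carries a methyl group and one hydrogen, and C7 is a methylene end with two hydrogens.

As drawn, from left to right, this step is a 1,3-dipolar cycloaddition of a nitrile sulfide to an alkene.

Which atoms become joined? Two bonds form. C3-C7 joins the carbon end of the nitrile sulfide to the methylene end of propene. S9-C6 joins the sulfur end to the carbon that bears the methyl group. Of the four atoms that gain a new bond, C6 and C7 carry hydrogen, while C3 and S9 carry none.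

Which bonds change without breaking? None is drawn as breaking. C3-N1 is a triple bond on the left and a double bond in the product. C7-C6 drops to a single bond. The nitrogen-sulfur bond stays in place, drawn single on both sides.

What does the product look like? The product is `COC(=O)CC1=NS[C@H](C)C1`. Its ring has five atoms, in the sequence carbon, nitrogen, sulfur, carbon, carbon. The formal charges on nitrogen and sulfur are gone, and the product is neutral as drawn.

Where do the groups end up? C3 stands in the ring, doubly bonded to N1, with the methylene group and its ester outside the ring. C6 is bonded to S9, carries the methyl group, and is drawn as a stereocentre with one defined configuration. C7 is the ring methylene, bonded to C3 and C6. The two substituted ring atoms, C3 and C6, are separated by C7 on one side and by N1 and S9 on the other.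

A bond's progress is the share made of its change in Wiberg bond order from end to end of the path; the energies, electronic, in the gas phase, at B3LYP-D3(BJ)/def2-SVP, count from the complex of the two partners. 12.7 kcal/mol up to the saddle point, -38.4 kcal/mol from end to end of the path. The saddle point in numbers: C3-C7 2.22 Å (bond order 0.28) and S9-C6 2.86 Å (bond order 0.22).

The 410 steps of its class, computed alike, have a median of 27% for how far the two forming bonds have come at the saddle point, and eight of ten lie between 22% and 32%; here it is 26% on the mean: this step lies inside that span. Halved at the median of their reaction energies, -33.6 kcal/mol, these steps show a median of 26% at the saddle points of the more downhill half and of 29% in the other half: in this class the bonds have come less far at the saddle points of the more downhill steps; this step is of the more downhill half. Its class beside two others computed alike, in the order of their median reaction energies; each gives that median and the median of how far the bonds have come at the saddle points: this step's own class, 410 steps: -33.6 kcal/mol, 27%; 54 steps of the kind a ring closure of an alpha-diazoimine to a 1,2,3-triazole: -22.4 kcal/mol, 20%; 42 steps of the kind a Chugaev elimination: +2.6 kcal/mol, 45%. A next step of this step's class has 5 points to allow for around the class's median: eight of ten or more of its steps keep within that; less far the more downhill that next step is. This step's reaction energy is better taken from ωB97M-V/def2-TZVP, which on the same geometries gives -47.8 kcal/mol. At ωB97M-V/def2-TZVP the median reaction energy for this step's class would be about -44 kcal/mol in place of -33.6 kcal/mol.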